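A: What does it cost to put the methyl group of the chloromethane on the ring nitrogen of the substrate in `C1[C@H](CC[C@H](C(O)(C)C)C1)NC(=O)c1c[n:4]c2c(ccc(OC)n2)c1.[CH3:2][Cl:3]>>c1(nc2[n+:4](cc(cc2cc1)C(=O)N[C@H]1CC[C@@H](CC1)C(C)(O)C)[CH3:2])OC.[Cl-:3]`?

B: Read the structures before any energy. Which bonds change?

A: Two. N4-C2 forms and C2-Cl3 breaks. N4 carries a positive formal charge in the product, and Cl3 stands apart as chloride. The change drawn is a displacement of halide from an alkyl halide by a pyridine-type ring nitrogen.

B: What sits around the reacting atoms?

A: C2 bears three hydrogens besides Cl3. N4 belongs to a six-membered ring fused to a second six-membered ring. One neighbour of N4 is a ring carbon bearing hydrogen; the other is a fusion carbon, which is also bonded to the nitrogen of the second ring. The amide group stands on the ring carbon next to that hydrogen-bearing neighbour, and the methoxy group stands on the second ring.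

B: So the open questions: how long are the two bonds at the saddle point, what bond orders do they have there, and which partner gives electrons?

A: The computed structure shows N4-C2 of length 1.87 Å and C2-Cl3 at 2.38 Å at the saddle point. Beside those, the computation returns C2-Cl3 measuring 1.79 Å at the reactant end and N4-C2 measuring 1.46 Å at the path's product end.

B: And the bond orders?

A: Here charges and Wiberg bond orders were taken from GFN2-xTB. They come to N4-C2 with a bond order of 0.48 at the saddle point and C2-Cl3 with a bond order of 0.42.

B: And the electrons?

A: On that, the substrate has given up charge at the transition state, and the chloromethane has taken up charge at the transition state.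

B: Then back to the opening question: how large is the barrier?

A: Behind both geometries and energies stands a neural network potential, OrbMol v2. Here gas-phase electronic energy is meant, counted from the separate molecules, unless noted. This step has a barrier of 29.4 kcal/mol. The path started from one initial conformer. The potential was trained to match ωB97M-V with def2-TZVPD.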